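Start with what is drawn. The epoxide `C=C[C@H]1[CH2:2][O:1]1` is a three-membered ring of one oxygen and two carbons. One ring carbon is a plain methylene, C2, and the other ring carbon carries the vinyl group. The nucleophile `CC(C)[O-:8]` is an alkoxide whose charged oxygen, O8, sits on a carbon bearing two methyl groups. In the step O8-C2 forms and C2-O1 breaks, and the negative charge ends on O1, next to the vinyl-bearing carbon, in `C=C[C@@H]([CH2:2][O:8]C(C)C)[O-:1]`.

From these structures the forecaster reasoned that the alkoxide would be kept comfortable by the polar medium and would have to give up part of that comfort on its way to C2. It thought that the ring bond would be stiff and that the branching at the carbon next to O8 would add to the cost. For the reaction energy the forecaster expected the opening of the small ring to outweigh everything else, since the charge would only move from one secondary alkoxide oxygen to another.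

Before any energy, the convention: the level is ωB97M-V/def2-TZVP//B3LYP-D3(BJ)/ma-def2-SVP (with p functions on hydrogen) in a conductor-like polarizable continuum model of methanol and the energies are given in electronic energy, unless something else is named; a barrier is counted from the separated molecules; the geometries were optimised in that medium too. For the attack of O8 on C2 the calculation finds a 10.4 kcal/mol barrier in electronic energy above the separated molecules at ωB97M-V/def2-TZVP//B3LYP-D3(BJ)/ma-def2-SVP (with p functions on hydrogen) in a conductor-like polarizable continuum model of methanol. On the height of this climb, the blind forecast of 19.0 kcal/mol for the barrier in electronic energy above the separated molecules at ωB97M-V/def2-TZVP//B3LYP-D3(BJ)/ma-def2-SVP (with p functions on hydrogen) in a conductor-like polarizable continuum model of methanol lies 8.6 kcal/mol over the calculated value. The blind forecast of -20.0 kcal/mol for the reaction energy in electronic energy between the separate, relaxed molecules of the two sides at ωB97M-V/def2-TZVP//B3LYP-D3(BJ)/ma-def2-SVP (with p functions on hydrogen) in a conductor-like polarizable continuum model of methanol lies 8.8 kcal/mol over the calculated value.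

That same saddle point can be quoted in other kinds of energy. With the vibrations counted in, going from electronic energy to electronic energy with zero-point energy at B3LYP-D3(BJ)/ma-def2-SVP (with p functions on hydrogen) in a conductor-like polarizable continuum model of methanol moves the barrier, counted from the separated molecules, by 0.2 kcal/mol, which counts as about the same. One step on, going from electronic energy to enthalpy at B3LYP-D3(BJ)/ma-def2-SVP (with p functions on hydrogen) in a conductor-like polarizable continuum model of methanol moves the barrier, counted from the separated molecules, by 0.4 kcal/mol, which counts as about the same. Then the step has a 21.0 kcal/mol barrier in free energy (harmonic, 1 atm) above the separated molecules at ωB97M-V/def2-TZVP//B3LYP-D3(BJ)/ma-def2-SVP (with p functions on hydrogen) in a conductor-like polarizable continuum model of methanol. The free energy of activation is the difference in free energy between the saddle point and its starting point, and it is the quantity that enters a rate expression. Treating the soft vibrations differently leaves a 22.3 kcal/mol barrier in free energy (low modes after Grimme, 1 atm) above the separated molecules at ωB97M-V/def2-TZVP//B3LYP-D3(BJ)/ma-def2-SVP (with p functions on hydrogen) in a conductor-like polarizable continuum model of methanol. Changing the standard state as well leads to a 20.4 kcal/mol barrier in free energy (low modes after Grimme, 1 M) above the separated molecules at ωB97M-V/def2-TZVP//B3LYP-D3(BJ)/ma-def2-SVP (with p functions on hydrogen) in a conductor-like polarizable continuum model of methanol.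

Next the method is varied while the structures stay put: on the geometries optimised at B3LYP-D3(BJ)/ma-def2-SVP (with p functions on hydrogen), the saddle point's and those of the minima on both sides, the barrier in electronic energy above the separated molecules in a conductor-like polarizable continuum model of methanol comes to 10.2 kcal/mol at B3LYP-D3(BJ)/ma-def2-SVP (with p functions on hydrogen), 8.2 kcal/mol at B3LYP-D3(BJ)/def2-TZVP, 13.6 kcal/mol at M06-2X/def2-TZVP, 11.7 kcal/mol at ωB97X-D/def2-TZVP and 10.4 kcal/mol at ωB97M-V/def2-TZVP.

The surroundings come at the end. For the medium of the optimisation, going from the gas phase to a conductor-like polarizable continuum model of methanol at B3LYP-D3(BJ)/ma-def2-SVP (with p functions on hydrogen), both on the geometries optimised in a conductor-like polarizable continuum model of methanol, in electronic energy, raises the barrier, counted from the separated molecules, by 16.3 kcal/mol. With the other two media, going from the gas phase to a conductor-like polarizable continuum model of dichloromethane at B3LYP-D3(BJ)/ma-def2-SVP (with p functions on hydrogen), both on the geometries optimised in a conductor-like polarizable continuum model of methanol, in electronic energy, raises the barrier, counted from the separated molecules, by 14.8 kcal/mol, and going from the gas phase to a conductor-like polarizable continuum model of water at B3LYP-D3(BJ)/ma-def2-SVP (with p functions on hydrogen), both on the geometries optimised in a conductor-like polarizable continuum model of methanol, in electronic energy, raises the barrier, counted from the separated molecules, by 16.7 kcal/mol.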